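Student: How high is the barrier when the cyano group in `C/[CH:7]=[C:1](/N)[N:6](N)[C:8]#N` moves from nitrogen to carbon, and what does the transition state look like?

Tutor: Let us begin where a forecaster began who saw only the drawn structures. The forecaster thought of a shift of the cyano group across a chain of three atoms. The forecaster reasoned that the amino groups and N6 would feed electron density toward C7, and that the cyano carbon C8 would be ready to accept an attack. The forecaster pictured a push and a pull, with C7 expected to reach for C8 as N6 lets go.

What the structures themselves say is plain enough. In the labelled reaction `C/[CH:7]=[C:1](/N)[N:6](N)[C:8]#N>>C[CH:7]([C:8]#N)/[C:1](N)=[N:6]/N` the bond C7-C8 forms and the bond N6-C8 breaks. The bond C7-C1 drops to a single bond and C1-N6 rises to a double bond. C7, C1, N6 and C8 are the reacting atoms, so the transition state contains a ring of four atoms.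

From that ring the forecaster reasoned toward the barrier. It reasoned that a four-membered arrangement would be costly, and that the cyano carbon would be poorly suited to carry two partial bonds. The forecaster argued that the amino groups should steady positive character on the amidine part, and that the cyano group should take up negative character. The barrier was expected to come down somewhat on that account.

On geometry, the forecaster expected both changing bonds to be stretched to roughly comparable lengths. It thought that the breaking bond should be the somewhat shorter of the two, since a single bond from carbon to nitrogen would be shorter than one from carbon to carbon. The forecaster judged the product to be moderately more stable, and it assumed that both bonds would be about midway in their change. A central transition state was what it expected.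

Now to the calculation, geometry before energy. The saddle point has a single imaginary frequency of 432i cm-1, and it shows lengths of 1.98 Å for C7-C8 and 1.45 Å for N6-C8 at the transition state. For reference, the path starts with N6-C8 at 1.34 Å at the reactant end of the path and ends with C7-C8 at 1.47 Å at the product end of the path. A word on terms: by bond order is meant the Wiberg bond order in the IAO basis, by charge the IAO charge, at B3LYP-D3(BJ)/def2-SVP. The calculation gives a bond order of 0.45 for C7-C8 at the transition state and a bond order of 0.90 for N6-C8. As a measure of progress, on average the two forming and breaking bonds stand at 33% of their change in bond order. As for the course of the path, along the path the bonds change in one stage.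

For the energies, a convention is needed: what follows is electronic energy at ωB97M-V/def2-TZVP on geometries from B3LYP-D3(BJ)/def2-SVP in the gas phase wherever nothing else is named, with each barrier counted from the minimum at the reactant end of the path. The calculation gives a barrier of 37.8 kcal/mol in electronic energy above the minimum at the reactant end of the path at ωB97M-V/def2-TZVP//B3LYP-D3(BJ)/def2-SVP in the gas phase. For the whole step it gives a reaction energy of -24.2 kcal/mol in electronic energy between the minima at the two ends of the path at ωB97M-V/def2-TZVP//B3LYP-D3(BJ)/def2-SVP in the gas phase.

That leaves the verdicts, item by item. On the barrier: the blind forecast of 35.0 kcal/mol for the barrier in electronic energy above the minimum at the reactant end of the path at ωB97M-V/def2-TZVP//B3LYP-D3(BJ)/def2-SVP in the gas phase came out 2.8 kcal/mol too low. On the forming bond: the blind forecast of 2.05 Å for C7-C8 at the transition state came out 0.07 Å too long, which counts as a hit. On the breaking bond: the forecast of 1.95 Å for N6-C8 came out 0.50 Å too long. On the position of the transition state: the blind forecast that the transition state would be central does not hold: the transition state is early.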